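`C[Si](C)(C)[C:3]([CH:1]=[CH2:4])=[CH2:2].N#C[C:7]#[C:9]C#N>>C[Si](C)(C)[C:3]1=[CH:1][CH2:4][C:7](C#N)=[C:9](C#N)[CH2:2]1`

`C[C:3]([CH:1]=[CH2:4])=[CH2:2].N#C[C:7]#[C:9]C#N>>C[C:3]1=[CH:1][CH2:4][C:7](C#N)=[C:9](C#N)[CH2:2]1`

Taken from left to right as drawn, the one reaction is a Diels-Alder reaction with an alkyne as the dienophile and so is the other.

Both reactions have the same alkyne on the left-hand side, with the triple bond C7-C9 and a cyano group on each of those two carbons. Beside it, both have the same four-carbon chain in the order C2, C3, C1, C4, with double bonds C3-C2 and C4-C1 joined by the single bond C1-C3. In the trimethylsilyl member and in the methyl member alike, these two molecules stand apart on the left-hand side, and one molecule with a ring of six carbons stands on the right-hand side. The right-hand side has two bonds that the left-hand side lacks: C4-C7 forms and C2-C9 forms, and these close the ring. No link between two atoms is gone. Along the chain, C3-C2 drops to a single bond, C4-C1 drops to a single bond, and C1-C3 rises to a double bond. C7-C9, a triple bond on the left-hand side, is a double bond on the right-hand side. The one changed group sits on C3: a trimethylsilyl group, bonded through silicon, in the trimethylsilyl member, and a methyl group in the methyl member. On both sides of each reaction, C3 is itself an atom whose bonds change, and it stands next to C2, one end of a new bond.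

Lower means further towards the negative; at 1.0 kcal/mol or less apart, two reaction energies are too close to call; the level B3LYP-D3(BJ)/def2-SVP and electronic energy are common to the four reaction energies; the structures of reactants and products were optimised once, in the gas phase, and both media use them; either member's reaction energy is a difference between the separate, relaxed molecules of the two sides: right-hand side less left-hand side.

The reaction energies in the gas phase are -69.7 kcal/mol (the trimethylsilyl member) and -68.5 kcal/mol (the methyl member), so that the trimethylsilyl member lies 1.2 kcal/mol lower.

The trimethylsilyl member has a reaction energy of -71.4 kcal/mol in a conductor-like polarizable continuum model of toluene, the methyl member one of -70.3 kcal/mol; the trimethylsilyl member's reaction energy is the lower of the two, by 1.1 kcal/mol.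

The difference, the methyl member's reaction energy less the trimethylsilyl member's, is itself a reaction energy: that of a formal exchange, the methyl member's reaction run forwards and the trimethylsilyl member's run backwards.

The trimethylsilyl member's reaction energy shifts by -1.7 kcal/mol between the gas phase and the conductor-like model of toluene; the methyl member's shifts by -1.8 kcal/mol; the difference was +1.2 kcal/mol and becomes +1.1 kcal/mol: a change of 0.1 kcal/mol.

In this class, where 67 pairs of 89 reactions are counted, signs aside, the median is 0.6 kcal/mol for a reaction energy's shift and 0.2 kcal/mol for a difference's change, and 0.5 kcal/mol bounds the change in eight pairs out of ten; 53 pairs can be ranked in the gas phase, and in the conductor-like model of toluene the ranking is unchanged in 48, reversed in none and lost, as too close, in 5; this pair is part of that count.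

For one more pair from the class, the difference in the conductor-like model of toluene can be put equal to the one in the gas phase, a rule that is off by 0.5 kcal/mol or less eight times out of ten; in 48 of the 53 ranked pairs the lower member stays the same; for a single reaction energy the median shift is 0.6 kcal/mol, two times the difference's 0.2 kcal/mol or more; the 0.5 kcal/mol reflects how the differences scatter, not how accurate the continuum model is.

In this pair the difference changes by 0.1 kcal/mol, within the rule's 0.5 kcal/mol; the trimethylsilyl member stays the lower member, in the gas phase and in the conductor-like model of toluene.

How often such an estimate holds was counted on some computed cases of the class; for further cases it may hold less often.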